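Boron and nitrogen sit side by side in the first reactant, `[BH3-:1][NH3+:2]`: B1 carries H1 and two other hydrogens, N2 carries H2 and two other hydrogens, and the drawing puts a formal minus on boron and a formal plus on nitrogen. Nothing else is attached to either atom, so this reactant contains no carbon at all. The second reactant, `COc1ccccc1C[CH:4]=[O:7]`, is an aldehyde: C4 bears one hydrogen, a double bond to O7 and a methylene group. That methylene group is attached to a benzene ring, and the ring carbon next to it carries a methoxy group. Nothing on the ring bears a label, and neither does the methylene group or the methoxy oxygen.

The whole change is written as `[BH3-:1][NH3+:2].COc1ccccc1C[CH:4]=[O:7]>>[BH2:1][NH2:2].COc1ccccc1C[CH2:4][OH:7]`. Read across the arrow, the aldehyde becomes a primary alcohol, and the boron-nitrogen reactant gives up two hydrogens, one from each end, and is left with no formal charges. H1 comes from boron and ends on C4, while H2 comes from nitrogen and ends on O7. Both bonds that break start in the boron-nitrogen reactant, and both bonds that form end at the carbon and oxygen of the aldehyde group. The reaction arrow covers all of this in one step, from one pair of molecules to another pair. How high is the barrier to that exchange of hydrogens?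

Each number in a solvent rests on single points at the gas-phase geometries, in electronic energy at B3LYP-D3(BJ)/def2-SVP, and is set against the gas phase; the barrier is counted from the complex of the two partners; up to 0.5 kcal/mol counts as about the same. C4 carries one hydrogen on the left of the arrow and two on the right. For this step the calculation gives a barrier of 13.0 kcal/mol in the gas phase. O7 carries a hydrogen only on the right. With the conductor-like model, acetonitrile raises the barrier by 2.0 kcal/mol; toluene raises it by 1.1 kcal/mol. B1 carries three hydrogens on the left and two on the right. With SMD, acetonitrile raises the barrier by 3.8 kcal/mol; toluene raises it by 1.8 kcal/mol. N2 likewise carries three on the left and two on the right. The two continuum models part most for acetonitrile: SMD gives a barrier 1.8 kcal/mol higher than the conductor-like model. By charge is meant the IAO charge. B1 and N2 are the boron and nitrogen as drawn on the left, H2 and H1 are the two hydrogens that change partners, and C4 and O7 are the carbon and oxygen of the aldehyde group; at these atoms H2-N2 and B1-H1 break, H2-O7 and H1-C4 form, and C4-O7 drops to a single bond. At the transition state the named atoms bear 0.11 e less charge, signs aside, than at the reactant end of the path. Of every 100 steps computed alike whose named atoms bear over 0.10 e less charge, signs aside, at the transition state, acetonitrile in the conductor-like model lowers the barrier in 30, leaves it about the same in 35 and raises it in 35: this step is one of the 35 with the higher barrier; in SMD acetonitrile raises this step's barrier.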